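Start with what the ring carries. In `CC(C)[C:8]1=[CH:4][S:9][C@H:6]1C` the four-membered ring holds S9 between C4 and C6; C6 bears a methyl group and a hydrogen, C8 bears an isopropyl group, and C4 bears a hydrogen. The reaction as drawn is `CC(C)[C:8]1=[CH:4][S:9][C@H:6]1C>>CC(C)/[C:8]([CH:4]=[S:9])=[CH:6]\C`. The step drawn here, read from left to right, is a four-electron ring opening of a 2H-thiete.

What does the drawing demand? S9-C6 breaks. S9-C4 rises to a double bond, C8-C6 rises to a double bond, and C4-C8 drops to a single bond. A sceptic then has to ask what a quoted barrier for this change is worth. How high is the saddle point at each level on offer? How far does the reaction energy differ from level to level?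

The saddle point and the minima on both sides were optimised at B3LYP-D3(BJ)/def2-SVP, and every other level is a single point on those geometries. Unless the sentence names something else, read every energy as electronic energy at B3LYP-D3(BJ)/def2-SVP in the gas phase and every barrier as measured from the reactant at its lowest located minimum. The number to ask for at the outset belongs to the geometry's own level, which gives a barrier of 22.6 kcal/mol at B3LYP-D3(BJ)/def2-SVP in the gas phase, in electronic energy, above the reactant at its lowest located minimum. Hold the functional and exchange the basis set, and the calculation brings a barrier of 22.0 kcal/mol at B3LYP-D3(BJ)/6-31G(d)//B3LYP-D3(BJ)/def2-SVP in the gas phase, in electronic energy, above the reactant at its lowest located minimum. A different functional is the next thing to test, with two basis sets. One single point yields a barrier of 27.4 kcal/mol at M06-2X/6-311+G(d,p)//B3LYP-D3(BJ)/def2-SVP in the gas phase, in electronic energy, above the reactant at its lowest located minimum. Its partner yields a barrier of 28.4 kcal/mol at M06-2X/def2-TZVP//B3LYP-D3(BJ)/def2-SVP in the gas phase, in electronic energy, above the reactant at its lowest located minimum. Two further functionals remain to be heard. One of them brings a barrier of 26.7 kcal/mol at PBE0-D3(BJ)/def2-TZVP//B3LYP-D3(BJ)/def2-SVP in the gas phase, in electronic energy, above the reactant at its lowest located minimum. The remaining one brings a barrier of 28.3 kcal/mol at ωB97M-V/def2-TZVP//B3LYP-D3(BJ)/def2-SVP in the gas phase, in electronic energy, above the reactant at its lowest located minimum.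

Now the far end of the path: what separates the product from the reactant? The geometry's own level gives a -7.3 kcal/mol reaction energy at B3LYP-D3(BJ)/def2-SVP in the gas phase, in electronic energy, between the reactant and the product, each at its lowest located minimum. The exchange of basis set brings a -7.4 kcal/mol reaction energy at B3LYP-D3(BJ)/6-31G(d)//B3LYP-D3(BJ)/def2-SVP in the gas phase, in electronic energy, between the reactant and the product, each at its lowest located minimum. The next pair of single points yields a -2.8 kcal/mol reaction energy at M06-2X/6-311+G(d,p)//B3LYP-D3(BJ)/def2-SVP in the gas phase, in electronic energy, between the reactant and the product, each at its lowest located minimum and a -2.1 kcal/mol reaction energy at M06-2X/def2-TZVP//B3LYP-D3(BJ)/def2-SVP in the gas phase, in electronic energy, between the reactant and the product, each at its lowest located minimum. The remaining two yield a -1.3 kcal/mol reaction energy at PBE0-D3(BJ)/def2-TZVP//B3LYP-D3(BJ)/def2-SVP in the gas phase, in electronic energy, between the reactant and the product, each at its lowest located minimum and a -1.1 kcal/mol reaction energy at ωB97M-V/def2-TZVP//B3LYP-D3(BJ)/def2-SVP in the gas phase, in electronic energy, between the reactant and the product, each at its lowest located minimum.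

What remains is the size of each departure from the geometry's own level, taken barrier by barrier. Set against B3LYP-D3(BJ)/def2-SVP, B3LYP-D3(BJ)/6-31G(d)//B3LYP-D3(BJ)/def2-SVP moves the barrier, counted from the reactant at its lowest located minimum, by 0.6 kcal/mol: the two values count as about the same; both barriers are in electronic energy in the gas phase. Next, set against B3LYP-D3(BJ)/def2-SVP, M06-2X/6-311+G(d,p)//B3LYP-D3(BJ)/def2-SVP raises the barrier, counted from the reactant at its lowest located minimum, by 4.8 kcal/mol; both barriers are in electronic energy in the gas phase. Then, set against B3LYP-D3(BJ)/def2-SVP, M06-2X/def2-TZVP//B3LYP-D3(BJ)/def2-SVP raises the barrier, counted from the reactant at its lowest located minimum, by 5.8 kcal/mol; both barriers are in electronic energy in the gas phase. For the next functional, set against B3LYP-D3(BJ)/def2-SVP, PBE0-D3(BJ)/def2-TZVP//B3LYP-D3(BJ)/def2-SVP raises the barrier, counted from the reactant at its lowest located minimum, by 4.1 kcal/mol; both barriers are in electronic energy in the gas phase. Finally, set against B3LYP-D3(BJ)/def2-SVP, ωB97M-V/def2-TZVP//B3LYP-D3(BJ)/def2-SVP raises the barrier, counted from the reactant at its lowest located minimum, by 5.7 kcal/mol; both barriers are in electronic energy in the gas phase.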